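`CCO[C:3](OCC)=[C:9]=O.C[C:1]#[CH:2]`

On the left stands a molecule in which C3 bears two ethoxy groups and is double-bonded to C9, and C9 carries a doubly bonded oxygen. On the right stands a triple bond between C1, which bears a methyl group, and C2, which bears a hydrogen. The reaction as drawn is `CCO[C:3](OCC)=[C:9]=O.C[C:1]#[CH:2]>>CCO[C:3]1(OCC)[C:9](=O)[CH:2]=[C:1]1C`.

The step drawn here, read from left to right, is a [2+2] cycloaddition of a ketene with an alkyne to a cyclobutenone.

Which bonds have to change? C3-C1 forms and C9-C2 forms. C3-C9 drops to a single bond, and C2-C1 is drawn triple on the left and double on the right. The two ethoxy groups stay on C3 and the methyl group stays on C1, so these groups end up on neighbouring ring atoms. The product has a four-membered ring.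

One saddle point lies between these two ends. How high does it stand, in which kind of energy, and counted from where?

Energies are given in electronic energy at ωB97M-V/def2-TZVP//B3LYP-D3(BJ)/def2-SVP in the gas phase, unless something else is named, and a barrier is counted from the separated molecules. On that footing, the calculation finds a 12.2 kcal/mol barrier in electronic energy above the separated molecules at ωB97M-V/def2-TZVP//B3LYP-D3(BJ)/def2-SVP in the gas phase.

What becomes of that figure once the vibrations of the molecules enter? The next kind of energy brings a 12.7 kcal/mol barrier in electronic energy with zero-point energy above the separated molecules at ωB97M-V/def2-TZVP//B3LYP-D3(BJ)/def2-SVP in the gas phase. Going from electronic energy to electronic energy with zero-point energy at B3LYP-D3(BJ)/def2-SVP in the gas phase moves the barrier, counted from the separated molecules, by 0.5 kcal/mol, which counts as about the same.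

And the enthalpy? This saddle point has a 12.3 kcal/mol barrier in enthalpy above the separated molecules at ωB97M-V/def2-TZVP//B3LYP-D3(BJ)/def2-SVP in the gas phase.

What does the free energy say? The free energy of activation is the free energy of the saddle point minus that of the starting molecules, each taken at a chosen temperature and standard state. The step carries a 23.5 kcal/mol barrier in free energy (harmonic, 1 atm) above the separated molecules at ωB97M-V/def2-TZVP//B3LYP-D3(BJ)/def2-SVP in the gas phase. Going from electronic energy to free energy (harmonic, 1 atm) at B3LYP-D3(BJ)/def2-SVP in the gas phase raises the barrier, counted from the separated molecules, by 11.3 kcal/mol.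

Does the treatment of the low modes matter here? Their treatment after Grimme gives a 24.3 kcal/mol barrier in free energy (low modes after Grimme, 1 atm) above the separated molecules at ωB97M-V/def2-TZVP//B3LYP-D3(BJ)/def2-SVP in the gas phase.

Then the standard state, the last choice on this road. The harmonic treatment now gives a 21.6 kcal/mol barrier in free energy (harmonic, 1 M) above the separated molecules at ωB97M-V/def2-TZVP//B3LYP-D3(BJ)/def2-SVP in the gas phase. The treatment after Grimme gives a 22.4 kcal/mol barrier in free energy (low modes after Grimme, 1 M) above the separated molecules at ωB97M-V/def2-TZVP//B3LYP-D3(BJ)/def2-SVP in the gas phase. Going from electronic energy to free energy (low modes after Grimme, 1 M) at B3LYP-D3(BJ)/def2-SVP in the gas phase raises the barrier, counted from the separated molecules, by 10.2 kcal/mol.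

What happens if the structures stay as they are and only the method of the energy changes? With the saddle point and the minima on both sides kept as optimised at B3LYP-D3(BJ)/def2-SVP, the barrier in electronic energy above the separated molecules in the gas phase comes to 6.5 kcal/mol at B3LYP-D3(BJ)/def2-SVP, 5.0 kcal/mol at PBE0-D3(BJ)/def2-SVP, 13.2 kcal/mol at ωB97X-D/def2-TZVP and 12.2 kcal/mol at ωB97M-V/def2-TZVP. Taking the methods one at a time, in electronic energy in the gas phase, the change from B3LYP-D3(BJ)/def2-SVP to PBE0-D3(BJ)/def2-SVP//B3LYP-D3(BJ)/def2-SVP lowers the barrier, counted from the separated molecules, by 1.5 kcal/mol. In the same way, in electronic energy in the gas phase, the change from B3LYP-D3(BJ)/def2-SVP to ωB97X-D/def2-TZVP//B3LYP-D3(BJ)/def2-SVP raises the barrier, counted from the separated molecules, by 6.7 kcal/mol.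

Where does the step lead?

Ring closure brings a reaction energy in electronic energy between the minima at the two ends of the path at ωB97M-V/def2-TZVP//B3LYP-D3(BJ)/def2-SVP in the gas phase that comes to -56.5 kcal/mol.

The same path has a reaction energy in electronic energy between the minima at the two ends of the path at B3LYP-D3(BJ)/def2-SVP in the gas phase that comes to -55.5 kcal/mol.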